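`CC(C)(C)/[C:1](=[N:2]\C)[N:3]=[N+:7]=[N-:4]>>CC(C)(C)[c:1]1[n:2](C)[n:4][n:7][n:3]1`

`C/[N:2]=[C:1](\c1cccc([N+](=O)[O-])c1)[N:3]=[N+:7]=[N-:4]>>C[n:2]1[c:1](-c2cccc([N+](=O)[O-])c2)[n:3][n:7][n:4]1`

As drawn, from left to right, either reaction is an azide-tetrazole ring closure.

The single change between the two structures is the group on C1: a tert-butyl group in the tert-butyl member, a 3-nitrophenyl group in the 3-nitrophenyl member. Each reactant has the same remaining framework. C1 carries a double bond to N2, which bears a methyl group, and a single bond to N3, the attached nitrogen of an azide chain of N3, N7 and N4, with N7 at its centre and N4 at its free end. In both reactions one new bond forms, N2-N4, between the methyl-bearing nitrogen and the free end of the azide chain, and no bond breaks. C1-N3 gains double-bond character, and N2-C1 and N3-N7 each drop to a single bond. The varied group sits directly on C1, whose bonds to N2 and N3 are among the ones that change order, and C1 is the neighbour of N2, one end of the new bond. The tert-butyl group is joined to C1 through its central carbon. The 3-nitrophenyl group is joined through a carbon of its benzene ring, and the nitro group stands meta to that carbon. Each product is a tetrazole, a five-membered ring of one carbon and four nitrogen atoms, with the methyl group on a ring nitrogen and the varied group on the ring carbon.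

The zero of both barriers is the reactant at its lowest located minimum; each structure is optimised at B3LYP-D3(BJ)/def2-SVP, and the harmonic frequencies are computed on it at the same level; all barriers here come from one level, B3LYP-D3(BJ)/def2-SVP, in the gas phase; no lower barrier is named where the two lie within 1.0 kcal/mol; for the free energies every molecule counts as an ideal gas at 1 atm and 298.15 K.

For the tert-butyl member the barrier in electronic energy is 11.7 kcal/mol, for the 3-nitrophenyl member it is 13.0 kcal/mol; the gap is 1.3 kcal/mol, and the lower barrier is the tert-butyl member's.

The barriers in free energy are 11.9 kcal/mol for the tert-butyl member and 13.2 kcal/mol for the 3-nitrophenyl member: the two lie 1.3 kcal/mol apart, and the tert-butyl member has the lower barrier.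

With the change of the kind of energy the tert-butyl member's barrier moves by +0.2 kcal/mol and the 3-nitrophenyl member's by +0.2 kcal/mol: taken as the 3-nitrophenyl member's barrier less the tert-butyl member's, the gap is +1.3 kcal/mol before the change and after, the same to the tenth.

Among 442 counted pairs that 386 reactions of the class form, 0.3 kcal/mol is the median size of a barrier's move and 0.1 kcal/mol that of a gap's; eight of ten gaps move by 0.3 kcal/mol or less; the order that is called in electronic energy, in 85 pairs, stands in free energy in 82, is turned round in none and is too close to call in 3; this pair is one of those counted.

Where a further pair of the class comes in, what the gap is in electronic energy serves as the estimate in free energy, and eight of ten stay within 0.3 kcal/mol of that; the barriers themselves move at least twice as far: 0.3 kcal/mol in the median against 0.1 kcal/mol; how true the harmonic treatment is lies outside these numbers.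

This pair's gap moves by 0.0 kcal/mol, within the allowance of 0.3 kcal/mol; and the order stands: the lower barrier is the tert-butyl member's in electronic energy and in free energy.

How often such an estimate holds was counted on some computed cases of the class; for further cases it may hold less often.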